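`FC(F)[C:8]#[N+:5][S-:9].COC(=O)O[CH:6]=[C:3](C)C`

Start with what sits where. C8 carries the difluoromethyl group and is linked through N5 to S9; N5 has the formal positive charge and S9 the formal negative one. On the alkene, C6 holds one hydrogen and the carbonate oxygen, and C3 holds two methyl groups.

Drawn out in full, the step is `FC(F)[C:8]#[N+:5][S-:9].COC(=O)O[CH:6]=[C:3](C)C>>COC(=O)O[C@@H:6]1[C:8](C(F)F)=[N:5][S:9][C:3]1(C)C`. C8-C6 forms and S9-C3 forms in the same step, C8-N5 drops from a triple to a double bond, and C6-C3 drops to a single bond. The product holds a five-membered ring.

The step drawn here, read from left to right, is a 1,3-dipolar cycloaddition of a nitrile sulfide to an alkene.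

The forecaster reasoned that the difluoromethyl group would make the dipole a better acceptor. It reasoned that the carbonate oxygen would push density onto C3, so that the natural pairing would put C8 on C3. The forecaster judged that joining C8 to C6 and S9 to C3 would be a mismatch. Sulfur would also have to approach the carbon with the two methyl groups and build a quaternary center. The forecaster thought that the intrinsic reactivity of the dipole would still keep the barrier down. The forecaster reasoned that turning a high-energy dipole and the alkene pi bond into two new single bonds in a ring would be strongly downhill. It expected the new quaternary carbon to cost some of that gain.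

Now the height of the climb. The level is ωB97M-V/def2-TZVP//B3LYP-D3(BJ)/def2-SVP in the gas phase and the energies are given in electronic energy, unless something else is named; a barrier is counted from the separated molecules. The calculation gives a barrier of 9.1 kcal/mol in electronic energy above the separated molecules at ωB97M-V/def2-TZVP//B3LYP-D3(BJ)/def2-SVP in the gas phase. The blind forecast of 16.0 kcal/mol for the barrier in electronic energy above the separated molecules at ωB97M-V/def2-TZVP//B3LYP-D3(BJ)/def2-SVP in the gas phase lies 6.9 kcal/mol over the calculated value.

Zero-point energy comes next, and the saddle point stands at a barrier of 10.1 kcal/mol in electronic energy with zero-point energy above the separated molecules at ωB97M-V/def2-TZVP//B3LYP-D3(BJ)/def2-SVP in the gas phase. For enthalpy the computed value is a barrier of 9.6 kcal/mol in enthalpy above the separated molecules at ωB97M-V/def2-TZVP//B3LYP-D3(BJ)/def2-SVP in the gas phase.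

The next quantity is the one that enters a rate expression, and it charges the climb with temperature times the entropy of activation. The harmonic treatment yields a barrier of 24.5 kcal/mol in free energy (harmonic, 1 atm) above the separated molecules at ωB97M-V/def2-TZVP//B3LYP-D3(BJ)/def2-SVP in the gas phase. Going from electronic energy to free energy (harmonic, 1 atm) at B3LYP-D3(BJ)/def2-SVP in the gas phase raises the barrier, counted from the separated molecules, by 15.4 kcal/mol. The low-mode treatment yields a barrier of 24.6 kcal/mol in free energy (low modes after Grimme, 1 atm) above the separated molecules at ωB97M-V/def2-TZVP//B3LYP-D3(BJ)/def2-SVP in the gas phase. Under the molar standard state, the harmonic treatment has a barrier of 22.6 kcal/mol in free energy (harmonic, 1 M) above the separated molecules at ωB97M-V/def2-TZVP//B3LYP-D3(BJ)/def2-SVP in the gas phase. The low-mode treatment, under that same standard state, has a barrier of 22.7 kcal/mol in free energy (low modes after Grimme, 1 M) above the separated molecules at ωB97M-V/def2-TZVP//B3LYP-D3(BJ)/def2-SVP in the gas phase.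

Now where the step leads. The path ends with a reaction energy in electronic energy between the minima at the two ends of the path at ωB97M-V/def2-TZVP//B3LYP-D3(BJ)/def2-SVP in the gas phase that comes to -46.8 kcal/mol. The geometry method has a reaction energy in electronic energy between the minima at the two ends of the path at B3LYP-D3(BJ)/def2-SVP in the gas phase that comes to -35.4 kcal/mol. The step also shows a reaction energy in electronic energy between the separate, relaxed molecules of the two sides at ωB97M-V/def2-TZVP//B3LYP-D3(BJ)/def2-SVP in the gas phase that comes to -58.4 kcal/mol. The blind forecast of -47.0 kcal/mol for the reaction energy in electronic energy between the separate, relaxed molecules of the two sides at ωB97M-V/def2-TZVP//B3LYP-D3(BJ)/def2-SVP in the gas phase lies 11.4 kcal/mol over the calculated value.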